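`CN(C)C(=O)[C@@:4]1(C(F)(F)F)[CH2:5][C:2](=O)[O:9]1`

The bonds to be broken are C5-C2 and C4-O9, in the step `CN(C)C(=O)[C@@:4]1(C(F)(F)F)[CH2:5][C:2](=O)[O:9]1>>CN(C)C(=O)[C:4](C(F)(F)F)=[CH2:5].O=[C:2]=[O:9]`. The step drawn here, read from left to right, is a loss of carbon dioxide from a beta-lactone ([2+2] cycloreversion to an alkene). On the left stands one molecule, a lactone with a four-membered ring of three carbons and one oxygen. C2 is its carbonyl carbon, held in the ring by single bonds to C5 and to O9. O9 is the ring oxygen, attached to C4 by the single bond that is lost. C5 is a methylene carbon. C4 is a quaternary stereocentre: a trifluoromethyl group and a dimethylamide group, joined through its carbonyl carbon, stand on it. On the right stand two molecules, and neither holds a ring. The ring parts into a fragment of C4 and C5 and a fragment of C2 and O9. In the fragment of C4 and C5, C5-C4 rises to a double bond, and the resulting alkene has C5 as its methylene end. In the fragment of C2 and O9, O9-C2 rises to a double bond, and C2 now bears double bonds to both of its oxygens. The new double bonds lie between atoms already joined in the ring, and no atoms unbonded on the left are bonded on the right. The stereocentre drawn at C4 is gone on the right, where C4 is an alkene carbon. The class is one in which one molecule becomes two; the level is B3LYP-D3(BJ)/def2-SVP in the gas phase, for geometries and harmonic frequencies too; a reaction energy here is the product side's energy less the reactant side's, taken between the separate, relaxed molecules of the two sides; each species counts as an ideal gas at 1 atm, 298.15 K. This step's reaction energy is -8.3 kcal/mol in electronic energy and -23.0 kcal/mol in free energy: a correction of -14.7 kcal/mol. By itself the entropy term is -13.1 kcal/mol: each of the two products has translation and rotation of its own, where the one reactant had a single share; the rest of the correction, -1.6 kcal/mol, is zero-point energy and thermal enthalpy. Leaving the class aside and counting all 8,144 computed steps in which one molecule becomes two, none larger than 24 non-hydrogen atoms, the middle one of the corrections is -15.1 kcal/mol; four in five stay between -17.1 kcal/mol and -13.3 kcal/mol; for a similar step of a class not counted here: take 15.1 kcal/mol off its electronic reaction energy; margin 2.0 kcal/mol. The margin is too narrow for some kinds of splitting, though, which take off about 18 kcal/mol. In this class by itself 172 steps are counted: a median correction of -13.4 kcal/mol, with four in five from -14.3 kcal/mol to -13.1 kcal/mol; this step lies under that range. To estimate the reaction energy in free energy of a further step of this class, take 13.4 kcal/mol off its electronic reaction energy and allow 0.9 kcal/mol, as far as that range reaches from the median; the margins told here describe the correction's spread, not the reaction energy's accuracy. On this step, by the count of molecules alone, -8.3 kcal/mol less 15.1 kcal/mol gives -23.4 kcal/mol, 0.4 kcal/mol from the computed -23.0 kcal/mol: inside the count's margin of 2.0 kcal/mol. The class's rule yields -8.3 kcal/mol less 13.4 kcal/mol, that is -21.7 kcal/mol, and leaves 1.3 kcal/mol to the computed -23.0 kcal/mol: outside the class's margin of 0.9 kcal/mol; the nearer estimate is the coarser one.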